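`COC(=O)[N-:2][N+:6](C)=[CH2:8].C1COC([C:4]#[CH:9])O1`

Let us start with what sits on the reacting atoms as drawn. N2 carries the formal negative charge and an ester group. N6, next to it, carries the formal positive charge and a methyl group, and it is double-bonded to the methylene end C8. On the alkyne, C4 carries a dioxolane ring through that ring's acetal carbon, and C9 is the terminal carbon with its hydrogen. We write the step on the board: `COC(=O)[N-:2][N+:6](C)=[CH2:8].C1COC([C:4]#[CH:9])O1>>COC(=O)[N:2]1[N:6](C)[CH2:8][CH:9]=[C:4]1C1OCCO1`. C8-C9 and N2-C4 are the two bonds that form. The product on the right holds a new five-membered ring.

As drawn, from left to right, this step is a 1,3-dipolar cycloaddition of an azomethine imine to an alkyne.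

What should we look for before any calculation? The forecaster reasoned that the ester group on N2 would temper the nucleophilicity of that end of the dipole. It judged the alkyne to be electronically unactivated. The forecaster concluded that neither partner would be strongly polarized toward the other. It expected the barrier of a moderately reactive dipole meeting a plain alkyne, with some added cost from partial loss of the dipole's conjugation with the ester group. For the overall energy, the forecaster reasoned that two new sigma bonds would replace two pi bonds. It expected the lost dipole stabilization and lost ester conjugation to stand against that gain, and it still expected a strongly downhill step.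

Before we write an energy on the board, we fix the convention: unless something else is named, an energy here is an electronic energy at ωB97M-V/def2-TZVP on geometries from B3LYP-D3(BJ)/def2-SVP in the gas phase and a barrier is counted from the complex of the two partners. The calculation gives a 12.0 kcal/mol barrier above the complex of the two partners, in electronic energy at ωB97M-V/def2-TZVP//B3LYP-D3(BJ)/def2-SVP in the gas phase. The blind forecast of 17.0 kcal/mol for the barrier in electronic energy above the complex of the two partners at ωB97M-V/def2-TZVP//B3LYP-D3(BJ)/def2-SVP in the gas phase proved 5.0 kcal/mol too high.

Now we go through the kinds of energy. Zero-point energy comes along with a 12.1 kcal/mol barrier above the complex of the two partners, in electronic energy with zero-point energy at ωB97M-V/def2-TZVP//B3LYP-D3(BJ)/def2-SVP in the gas phase. Next on the board we have an 11.3 kcal/mol barrier above the complex of the two partners, in enthalpy at ωB97M-V/def2-TZVP//B3LYP-D3(BJ)/def2-SVP in the gas phase. Free energy brings a 13.7 kcal/mol barrier above the complex of the two partners, in free energy (harmonic, 1 atm) at ωB97M-V/def2-TZVP//B3LYP-D3(BJ)/def2-SVP in the gas phase. The treatment of low modes gives a 13.0 kcal/mol barrier above the complex of the two partners, in free energy (low modes after Grimme, 1 atm) at ωB97M-V/def2-TZVP//B3LYP-D3(BJ)/def2-SVP in the gas phase. The standard state of a free energy for a dissolved species is the reference concentration to which that free energy is referred. With that change of reference we write a 13.7 kcal/mol barrier above the complex of the two partners, in free energy (harmonic, 1 M) at ωB97M-V/def2-TZVP//B3LYP-D3(BJ)/def2-SVP in the gas phase. Our last entry of this kind is a 13.0 kcal/mol barrier above the complex of the two partners, in free energy (low modes after Grimme, 1 M) at ωB97M-V/def2-TZVP//B3LYP-D3(BJ)/def2-SVP in the gas phase.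

Now we keep the geometries and change the level. With the saddle point and the minima on both sides kept as optimised at B3LYP-D3(BJ)/def2-SVP, the barrier in electronic energy above the complex of the two partners in the gas phase comes to 9.1 kcal/mol at B3LYP-D3(BJ)/def2-SVP, 10.3 kcal/mol at B3LYP/6-31G(d), 8.2 kcal/mol at B3LYP-D3(BJ)/6-31G(d), 11.9 kcal/mol at M06-2X/6-311+G(d,p) and 12.0 kcal/mol at ωB97M-V/def2-TZVP. Measured against the geometry's own level, going from B3LYP-D3(BJ)/def2-SVP to B3LYP/6-31G(d)//B3LYP-D3(BJ)/def2-SVP, in electronic energy in the gas phase, raises the barrier, counted from the complex of the two partners, by 1.2 kcal/mol. Next, going from B3LYP-D3(BJ)/def2-SVP to B3LYP-D3(BJ)/6-31G(d)//B3LYP-D3(BJ)/def2-SVP, in electronic energy in the gas phase, moves the barrier, counted from the complex of the two partners, by 0.9 kcal/mol: the two values count as about the same. Then, going from B3LYP-D3(BJ)/def2-SVP to M06-2X/6-311+G(d,p)//B3LYP-D3(BJ)/def2-SVP, in electronic energy in the gas phase, raises the barrier, counted from the complex of the two partners, by 2.8 kcal/mol.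

The continuum solvents come last. For the first pair, at B3LYP-D3(BJ)/def2-SVP, in electronic energy, a conductor-like polarizable continuum model of acetonitrile in place of the gas phase raises the barrier, counted from the complex of the two partners, by 1.8 kcal/mol. Then, at B3LYP-D3(BJ)/def2-SVP, in electronic energy, the SMD (solvation model based on density) continuum model of acetonitrile in place of the gas phase raises the barrier, counted from the complex of the two partners, by 1.5 kcal/mol. We turn to the second pair, where at B3LYP-D3(BJ)/def2-SVP, in electronic energy, a conductor-like polarizable continuum model of toluene in place of the gas phase moves the barrier, counted from the complex of the two partners, by 1.0 kcal/mol: the two values count as about the same. Then, at B3LYP-D3(BJ)/def2-SVP, in electronic energy, the SMD (solvation model based on density) continuum model of toluene in place of the gas phase moves the barrier, counted from the complex of the two partners, by 0.5 kcal/mol: the two values count as about the same.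

Where does the step lead? We note a reaction energy that comes to -59.8 kcal/mol between the minima at the two ends of the path, in electronic energy at B3LYP-D3(BJ)/def2-SVP in the gas phase. We also note a reaction energy that comes to -60.9 kcal/mol between the minima at the two ends of the path, in electronic energy at ωB97M-V/def2-TZVP//B3LYP-D3(BJ)/def2-SVP in the gas phase. The blind forecast of -54.0 kcal/mol for the reaction energy in electronic energy between the minima at the two ends of the path at ωB97M-V/def2-TZVP//B3LYP-D3(BJ)/def2-SVP in the gas phase proved 6.9 kcal/mol too high.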